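Notes to self on a ring opening, forecast against calculation. What the forecaster had in front of it: the two drawn structures, the list of bonds that change, the level and the medium. What it did not have: any number from the calculation, whether an energy, a length or a bond order.

The structures. The reactant `C[C:8]1=[CH:7][CH2:4][CH:2]=[N:3]1` is a ring of five atoms, namely C8, C7, C4, C2 and N3, with a methyl group on C8. C4 is the saturated ring carbon, C2 is the imine carbon next to N3. The product `C[C:8](=[N+:3]=[CH-:2])[CH:7]=[CH2:4]` is an open chain. C4-C2 breaks, and that is the only bond drawn as lost. C4-C7 rises to a double bond, so C4 ends up as the methylene end of a vinyl group. C8-C7 drops to a single bond. C8-N3 rises to a double bond. In the product as drawn, N3 carries a formal positive charge and C2 a formal negative one, and N3 is doubly bonded to both of its carbon neighbours. The whole step is `C[C:8]1=[CH:7][CH2:4][CH:2]=[N:3]1>>C[C:8](=[N+:3]=[CH-:2])[CH:7]=[CH2:4]`.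

The forecaster's reasoning, shortened. The forecaster reasoned that a carbon-carbon single bond is given up and that the open-chain dipole should repay only part of the cost through conjugation. It expected the reverse ring closure to be easy, so the opening would have to pay the whole energy difference plus that small extra. The forecaster thought that the methyl group on C8 would help slightly with the developing positive charge. It also reasoned that the negative charge at C2 would have nothing to stabilise it, which should keep the barrier high, but the premise is mistaken: that charge lies next to the positive N3 and is delocalised through the dipole. On geometry, the forecaster argued that a strongly uphill step should have a transition state that looks like the product. C4-C2 was therefore expected to be stretched well past a normal single bond by the time the saddle point is reached.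

Now the calculation, geometry before energies. On the course of the path, the path has a single stage. The saddle point has a single imaginary frequency of 431i cm-1. The breaking bond starts from a C4-C2 distance of 1.50 Å at the reactant end of the path, and the calculation then gives a C4-C2 distance of 2.42 Å at the transition state. For what comes next I need a convention: by bond order is meant the Wiberg bond order in the IAO basis, by charge the IAO charge, at B3LYP-D3(BJ)/def2-SVP. What remains of the breaking bond is a C4-C2 bond order of 0.32 at the transition state, and C4-C2 stands at 75% of its change in bond order. Three other bonds of the ring show a C4-C7 bond order of 1.60, a C8-C7 bond order of 1.30 and a C8-N3 bond order of 1.39. Charges on the two atoms that part: the calculation gives C2 with a charge of 0.03 e at the reactant end of the path and C4 with a charge of -0.28 e. At the saddle point it gives C2 with a charge of -0.12 e at the transition state and C4 with a charge of -0.31 e.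

Energies. The convention, once: barriers are counted from the minimum at the reactant end of the path; unless something else is named they are given in electronic energy, in the gas phase, at ωB97M-V/def2-TZVP//B3LYP-D3(BJ)/def2-SVP. The climb comes out as a 61.8 kcal/mol barrier in electronic energy above the minimum at the reactant end of the path at ωB97M-V/def2-TZVP//B3LYP-D3(BJ)/def2-SVP in the gas phase. Across the three levels, the same saddle point gives a barrier in electronic energy above the minimum at the reactant end of the path in the gas phase of 55.7 kcal/mol at B3LYP-D3(BJ)/def2-SVP, 61.3 kcal/mol at M06-2X/def2-TZVP and 61.8 kcal/mol at ωB97M-V/def2-TZVP. For the step as a whole the calculation gives a reaction energy of 51.6 kcal/mol in electronic energy between the minima at the two ends of the path at ωB97M-V/def2-TZVP//B3LYP-D3(BJ)/def2-SVP in the gas phase.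

Verdicts, item by item. On the position of the saddle point along the path: the blind forecast that the transition state would be late holds: the transition state is late. On the length of the breaking bond: the blind forecast of 2.25 Å for C4-C2 at the transition state came out 0.17 Å too short. On the height of the climb: the blind forecast of 55.0 kcal/mol for the barrier in electronic energy above the minimum at the reactant end of the path at ωB97M-V/def2-TZVP//B3LYP-D3(BJ)/def2-SVP in the gas phase came out 6.8 kcal/mol too low.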